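`Clc1ccc([C:2]#[N+:9][S-:8])cc1.C/[CH:4]=[CH:7]\C=O`

Do C2-C7 and S8-C4 have to be made, and what becomes of the bonds already present between the reacting atoms, in `Clc1ccc([C:2]#[N+:9][S-:8])cc1.C/[CH:4]=[CH:7]\C=O>>C[C@@H:4]1[S:8][N:9]=[C:2](c2ccc(Cl)cc2)[C@@H:7]1C=O`?

The step drawn here, read from left to right, is a 1,3-dipolar cycloaddition of a nitrile sulfide to an alkene.

What are the two molecules on the left? The chlorine-bearing one is a nitrile sulfide: C2 is triply bonded to N9, and S8 is singly bonded to N9. N9 carries a formal positive charge and S8 a formal negative charge. C2 bears a phenyl ring whose chlorine stands para to it. The other molecule is the cis form of crotonaldehyde, with a double bond C7-C4. C4 bears a methyl group and C7 an aldehyde group, and these two groups stand on the same side of that double bond.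

What stands on the right? One molecule stands there, carrying no formal charges. Its five-membered ring holds one sulfur, one nitrogen and three carbons.

Which bonds are new? C2-C7 is a new bond, from the nitrile carbon to the alkene carbon with the aldehyde group. S8-C4 is a new bond, from the sulfur to the alkene carbon with the methyl group.

Which bonds are gone? No bond between two atoms is lost entirely. C2-N9 is drawn triple on the left and double on the right, and C7-C4 drops to a single bond.

What do the reacting carbons become? C4 and C7 are stereocentres in the product, each drawn with a defined configuration.

The class is one in which two molecules become one; the level is B3LYP-D3(BJ)/def2-SVP in the gas phase, for geometries and harmonic frequencies too; both reaction energies are differences between the separate, relaxed molecules of the two sides, product side less reactant side; free energies are for ideal gases at 298.15 K, each species at 1 atm. For this step the calculation gives a reaction energy of -39.2 kcal/mol in electronic energy and of -22.2 kcal/mol in free energy: its correction is +17.0 kcal/mol. Two molecules end as one, so free motion has turned into vibration: the entropy term alone comes to +14.6 kcal/mol; beside the entropy term stands +2.4 kcal/mol of zero-point energy and thermal enthalpy. Across all classes, over 22,021 computed steps in which two molecules become one (none larger than 28 non-hydrogen atoms), around a median of +18.1 kcal/mol, four in five of the corrections lie from +16.1 kcal/mol to +19.7 kcal/mol; for a similar step of a class not counted here: add 18.1 kcal/mol to its electronic reaction energy; margin 2.0 kcal/mol. The margin is too narrow for some kinds of joining, though, whose correction is only about 15 kcal/mol. +17.5 kcal/mol is the median correction of 792 counted steps of this one class; four in five of them lie from +16.2 kcal/mol to +18.8 kcal/mol; this step's own correction lies inside that range. The reaction energy in free energy of a further step of this class is estimated by its electronic reaction energy plus 17.5 kcal/mol, the margin being 1.3 kcal/mol (how far that range reaches from its median); the two margins come from how far the corrections scatter; the error of the level itself is in neither. The coarser rule, worked on this step, gives -21.1 kcal/mol where the calculation has -22.2 kcal/mol: 1.1 kcal/mol apart, inside the coarser rule's margin of 2.0 kcal/mol. The class's rule yields -39.2 kcal/mol plus 17.5 kcal/mol, that is -21.7 kcal/mol, and leaves 0.5 kcal/mol to the computed -22.2 kcal/mol: inside the class's margin of 1.3 kcal/mol; of the two the class's rule lands nearer. With the geometries unchanged, a better level, ωB97M-V/def2-TZVP, gives this step an electronic reaction energy of -49.2 kcal/mol.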